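Bonds to track in `CC[O:5][C@:7]1(COC(C)=O)[N:9]=[N:3]1>>CC[O:5][C:7]COC(C)=O.[N:9]#[N:3]`: none is made, while C7-N9 and C7-N3 break. The step drawn here, read from left to right, is a loss of dinitrogen from a diazirine to a carbene. The reactant holds a three-membered ring of C7, N9 and N3, with N9 and N3 joined to each other by a double bond as drawn. C7 is the one carbon of that ring and has four neighbours. Two of them are N9 and N3. The third is O5, the oxygen of an ethoxy group. The fourth is a methylene carbon whose oxygen bears an acetyl group, which makes that arm an acetoxymethyl group. N9 and N3 carry no substituents, and each has just C7 and the other nitrogen as neighbours. Formal charges appear nowhere in the drawing, on either side. The products are two separate molecules. One is dinitrogen, built from N9 and N3, with a triple bond drawn between them. The other is the carbene, where C7 has two neighbours, O5 and the methylene carbon. Nothing was optimised in a solvent model: the gas-phase geometries are kept, and the energy in such a model is computed on them as they are; every barrier here is an electronic energy at B3LYP-D3(BJ)/def2-SVP; the zero of every barrier is the reactant at its lowest located minimum. For this step a barrier of 24.6 kcal/mol in a conductor-like polarizable continuum model of acetonitrile stands beside one of 25.0 kcal/mol in the SMD (solvation model based on density) continuum model of acetonitrile; the shift with the change of model is +0.4 kcal/mol. Looking at all 105 counted steps of this class, the shift of the barrier has +0.6 kcal/mol as its median and +0.1 kcal/mol to +1.0 kcal/mol as the span of eight in ten; this step is one of the counted; it lies within that span. As for a further step of this class, the barrier in the conductor-like model of acetonitrile plus 0.6 kcal/mol serves as the estimate of the one in the SMD model of acetonitrile, in most cases within 0.5 kcal/mol (so far does the span reach from its median); the margin speaks of the shift alone and leaves open whether either model is right; the margin of this class is larger than half of its median shift (0.5 kcal/mol against 0.6 kcal/mol): in eight of ten counted steps the barrier shifts the same way, by +0.1 kcal/mol at one end and +1.0 kcal/mol at the other. Worked through for this step, 24.6 kcal/mol plus 0.6 kcal/mol equals 25.2 kcal/mol; computed in the SMD model of acetonitrile, the barrier is 25.0 kcal/mol; the gap, 0.2 kcal/mol, lies inside the margin; the barrier in the conductor-like model of acetonitrile, left as it is, lies 0.4 kcal/mol from the value computed in the SMD model of acetonitrile.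

How often such an estimate holds was counted on some computed cases of the class; for further cases it may hold less often.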